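`COC(=O)[CH:8]=[N+:6]=[N-:2].CO[C:5]#[CH:7]>>COC(=O)[C@@H:8]1[N:6]=[N:2][CH:7]=[C:5]1OC`

`C[CH:8]=[N+:6]=[N-:2].CO[C:5]#[CH:7]>>CO[C:5]1=[CH:7][N:2]=[N:6][C@@H:8]1C`

Each of the two reactions drawn here, read from left to right, is a 1,3-dipolar cycloaddition of a diazo compound to an alkyne.

The single change between the two reactions is the group on C8 of the diazo compound: the methoxycarbonyl member has a methoxycarbonyl group there, joined through its carbonyl carbon, and the methyl member has a methyl group. In both members the diazo compound is a chain of three atoms, C8, N6 and N2, with one hydrogen and the varied group on C8, a formal positive charge on N6 and a formal negative charge on N2. The partner is the same in both members: an alkyne whose carbon C5 bears a methoxy group and whose carbon C7 bears a hydrogen. Two bonds form, C8-C5 and N2-C7, and the drawing shows no bond that breaks. C8-N6 drops to a single bond, and C5-C7 drops to a double bond. The varied group therefore sits directly on a reacting atom, C8, which gains the new bond to C5. Each product is a neutral five-membered ring running through C8, N6, N2, C7 and C5. It has a double bond between the two nitrogen atoms and another between C5 and C7, with the methoxy group on C5, and C8 carries one hydrogen and the varied group.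

No lower barrier is named where the two lie within 1.0 kcal/mol; the kind of energy and the medium stay the same throughout: electronic energy, in the gas phase; no structure is optimised anew for either level: the geometries are those of B3LYP-D3(BJ)/def2-SVP; a barrier means, for both members, the height above the separated molecules.

The barriers at B3LYP-D3(BJ)/def2-SVP are 15.3 kcal/mol for the methoxycarbonyl member and 9.3 kcal/mol for the methyl member: the two lie 6.0 kcal/mol apart, and the methyl member has the lower barrier.

At B3LYP-D3(BJ)/def2-TZVP, the methoxycarbonyl member has a barrier of 18.3 kcal/mol and the methyl member one of 11.5 kcal/mol: the two lie 6.8 kcal/mol apart, and the methyl member has the lower barrier.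

Going from B3LYP-D3(BJ)/def2-SVP to B3LYP-D3(BJ)/def2-TZVP, the barrier of the methoxycarbonyl member moves by +3.0 kcal/mol, that of the methyl member by +2.2 kcal/mol; the gap, the methyl member's barrier less the methoxycarbonyl member's, goes from -6.0 kcal/mol to -6.8 kcal/mol: a move of 0.8 kcal/mol.

Among 560 counted pairs that 484 reactions of the class form, a gap moves by 0.4 kcal/mol in the median where a barrier moves by 2.5 kcal/mol (sizes alone), and by 1.0 kcal/mol or less in eight pairs of ten; 403 of the pairs have a gap that is called at B3LYP-D3(BJ)/def2-SVP: at B3LYP-D3(BJ)/def2-TZVP the order is kept in 353 of these, turned round in 1 and too close to call in 49; this pair is among those counted.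

As for a further pair of this class, the estimate of the gap at B3LYP-D3(BJ)/def2-TZVP is the gap at B3LYP-D3(BJ)/def2-SVP, to within 1.0 kcal/mol in eight cases of ten; a barrier by itself moves by 2.5 kcal/mol in the median, at least twice as far as a gap (0.4 kcal/mol); these numbers leave aside how near either level comes to the truth.

For this pair the gap's move is 0.8 kcal/mol: within the 1.0 kcal/mol that covers eight cases of ten; the order of the two holds, with the methyl member the lower at B3LYP-D3(BJ)/def2-SVP as at B3LYP-D3(BJ)/def2-TZVP.

How often such an estimate holds was counted on some computed cases of the class; for further cases it may hold less often.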